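The forecaster could see two drawings and the list of bonds that change, and it had no number from any calculation. The reactant is the oxime `C#C/[C:5](C)=[N:2]/[OH:6]`. C5 carries a methyl group and an ethynyl group and is drawn with a double bond to N2. N2 is bonded to O6, and O6 holds H6. The product is `C#C[C+:5](C)[NH:2][O-:6]`, one molecule, drawn with the former H6 on N2, a positive charge on C5 and a negative charge on O6. Between the two drawings N2-H6 forms and O6-H6 breaks. N2 and O6 are bonded to each other in both drawings, so the reacting atoms N2, O6 and H6 make a ring of three at the transition state.

The forecaster reasoned that a hydrogen handed between two directly bonded atoms would have to sit bridging in that tight ring. It expected both partial bonds to be stretched beyond ordinary lengths, and it thought the lone pair on N2 would be poorly aimed at H6. The forecaster held that shifts of this kind should cost a great deal of energy. It thought the methyl and ethynyl groups on C5 could do hardly anything to help, since in the forecaster's view the transfer would be local to N2 and O6. The forecaster argued that the product would be the poorer of the two in energy, because it would rely on separated charges while the oxime would keep its carbon-nitrogen double bond and a neutral oxygen. From that it expected a transition state displaced toward the product side, and it expected the new bond to nitrogen to be the tighter of the two partial bonds.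

Now the saddle point of the calculation, geometry to begin with. The hydroxyl bond shows an O6-H6 distance of 0.98 Å in the reactant as the data set optimised it, and the new bond to nitrogen shows an N2-H6 distance of 1.04 Å in the product as the data set optimised it. In the three-membered ring the calculation gives 1.14 Å for N2-H6 and 1.29 Å for O6-H6 at the transition state.

A word on what is counted next: charges are IAO charges and bond orders are Wiberg bond orders in the IAO basis, at B3LYP-D3(BJ)/def2-SVP on the data set's geometries. At the saddle point the calculation gives an N2-H6 bond order of 0.53 at the transition state and an O6-H6 bond order of 0.29. On how far each has come: N2-H6 has made 63% of its change in bond order, and O6-H6 has made 71% of its change in bond order. The mean of these is also given: on average the two forming and breaking bonds stand at 67% of their change in bond order. The calculation also gives a synchronicity of 0.94 at the transition state. The carbon-nitrogen bond next door shows a C5-N2 bond order of 1.59 at the transition state. For the charges, oxygen carries -0.41 e on O6 in the reactant as the data set optimised it and -0.51 e on O6 at the transition state. The hydrogen carries 0.37 e on H6 in the reactant as the data set optimised it and 0.40 e on H6 at the transition state.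

What does this ring cost? A convention is needed here: unless something else is named, an energy here is an enthalpy at B97-D3/def2-mSVP in the gas phase, and a barrier is counted from the reactant as the data set optimised it. The energies at B97-D3/def2-mSVP are those of the data set of Grambow, Pattanaik and Green; the set checked that the motion of the imaginary mode fits the bonds that change and reports no path followed down from the saddle point; bond orders, charges and any energy named at B3LYP-D3(BJ)/def2-SVP are ours, on the data set's geometries. For the forward step the calculation gives a barrier of 46.2 kcal/mol in enthalpy at B97-D3/def2-mSVP in the gas phase (above the reactant as the data set optimised it). Between oxime and product it gives a reaction energy of 0.2 kcal/mol in enthalpy at B97-D3/def2-mSVP in the gas phase (between the two sides as the data set optimised them). For the way back it gives a 46.0 kcal/mol reverse barrier in enthalpy at B97-D3/def2-mSVP in the gas phase (above the product as the data set optimised it).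

That leaves the four guesses, one at a time. On the height of the barrier: the blind forecast of 57.0 kcal/mol for the barrier in enthalpy at B97-D3/def2-mSVP in the gas phase (above the reactant as the data set optimised it) came out 10.8 kcal/mol too high. On where the transition state stands: the blind forecast that the transition state would be late holds: this is a late transition state. On the forming bond: the blind forecast of 1.20 Å for N2-H6 at the transition state came out 0.06 Å too long, which counts as a hit. On the breaking bond: the forecast of 1.32 Å for O6-H6 came out 0.03 Å too long, which counts as a hit.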